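Notes on one pair. The acetoxymethyl member: `CC(=O)OC[C:1]1=[CH:8][C@H:5](C)[S:4](=O)(=O)[CH2:7]1>>CC(=O)OC[C:1](/[CH:8]=[CH:5]/C)=[CH2:7].O=[S:4]=O`. The acetoxy member: `CC(=O)O[C:1]1=[CH:8][C@H:5](C)[S:4](=O)(=O)[CH2:7]1>>CC(=O)O[C:1](/[CH:8]=[CH:5]/C)=[CH2:7].O=[S:4]=O`. The two reactions drawn here belong to one class: read from left to right, each is a cheletropic loss of sulfur dioxide from a 3-sulfolene to a diene.

One change separates the two reactants: the group on C1. In the acetoxymethyl member a methylene carbon stands between C1 and the ester oxygen; in the acetoxy member that oxygen is bonded straight to C1. The rest of the drawing is shared. Each reactant is a five-membered cyclic sulfone with the ring atoms C1, C8, C5, S4 and C7. S4 carries two oxygens, C5 is a stereocentre bearing a methyl group, C7 is a ring methylene, and C8-C1 is the ring double bond.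

Nothing new gets joined in either reaction. Two bonds break, C5-S4 and C7-S4. In the carbon chain left behind, C8-C1 drops to a single bond, and C5-C8 and C1-C7 each rise to a double bond. The changed group therefore sits on an atom that holds neither breaking bond, but C1 is an end of two bonds that change order, and it is next to C7, which loses its bond to S4. The products of each reaction are sulfur dioxide and an open-chain diene, with a terminal methylene at C7, the group still on C1, and the methyl on C5, drawn trans across C5-C8.

Two barriers that lie 1.0 kcal/mol or less apart count as too close to call; the kind of energy and the medium stay the same throughout: electronic energy, in the gas phase; a barrier means, for both members, the height above the reactant at its lowest located minimum; one set of geometries, from B3LYP-D3(BJ)/def2-SVP, serves both levels.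

At B3LYP-D3(BJ)/def2-SVP, the acetoxymethyl member has a barrier of 16.2 kcal/mol and the acetoxy member one of 19.2 kcal/mol: the two lie 3.0 kcal/mol apart, and the acetoxymethyl member has the lower barrier.

At B3LYP-D3(BJ)/def2-TZVP the barrier is 22.2 kcal/mol for the acetoxymethyl member and 22.9 kcal/mol for the acetoxy member: 0.7 kcal/mol apart, and so too close to call.

Between B3LYP-D3(BJ)/def2-SVP and B3LYP-D3(BJ)/def2-TZVP the two barriers move by +6.0 kcal/mol (the acetoxymethyl member) and +3.7 kcal/mol (the acetoxy member); taken as the acetoxy member's barrier less the acetoxymethyl member's, the gap is +3.0 kcal/mol at B3LYP-D3(BJ)/def2-SVP and +0.7 kcal/mol at B3LYP-D3(BJ)/def2-TZVP, a move of 2.3 kcal/mol.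

Among 397 counted pairs that 293 reactions of the class form, 5.1 kcal/mol is the median size of a barrier's move and 0.5 kcal/mol that of a gap's; eight of ten gaps move by 1.2 kcal/mol or less; among the 225 pairs with a called gap at B3LYP-D3(BJ)/def2-SVP the order is the same at B3LYP-D3(BJ)/def2-TZVP for 183, the other way round for none and too close to call for 42; this pair is one of those counted.

With a further pair of the class in view, the estimate of the gap at B3LYP-D3(BJ)/def2-TZVP is the gap at B3LYP-D3(BJ)/def2-SVP, to within 1.2 kcal/mol in eight cases of ten; the barriers themselves move at least twice as far: 5.1 kcal/mol in the median against 0.5 kcal/mol; what is counted is what the change of level does to a pair's gap, not the error of either level.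

With 2.3 kcal/mol, the move of this pair's gap lies beyond the allowance of 1.2 kcal/mol; and the order that is called at B3LYP-D3(BJ)/def2-SVP cannot be called at B3LYP-D3(BJ)/def2-TZVP.

How often such an estimate holds was counted on some computed cases of the class; for further cases it may hold less often.

With the geometries unchanged, a better level, ωB97M-V/def2-TZVP, gives barriers of 30.7 kcal/mol for the acetoxymethyl member and 32.3 kcal/mol for the acetoxy member.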